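`C[C:1]1=[CH:11][C@H:10]2[C:8](=O)[O:6][C@@H:3]1[C:5](C=O)=[C:9]2C`

What happens to C10-C8 and C3-O6 in `C[C:1]1=[CH:11][C@H:10]2[C:8](=O)[O:6][C@@H:3]1[C:5](C=O)=[C:9]2C>>C[c:1]1[cH:11][cH:10][c:9](C)[c:5](C=O)[cH:3]1.O=[C:8]=[O:6]`, and how high is the barrier on the way?

The step drawn here, read from left to right, is a retro-Diels-Alder loss of carbon dioxide from the bicyclic adduct of a 2-pyrone and an alkyne.

Start with the two bonds that have to break: C10-C8 and C3-O6. Both belong to the same bridge. Read the reactant as a six-membered carbon ring running C1, C11, C10, C9, C5, C3 and back to C1, with two drawn double bonds, C11-C1 and C9-C5. C10 and C3 stand opposite each other in that ring, and each bears one hydrogen. Between them lies a two-atom bridge: C10 holds the carbonyl carbon C8, C3 holds the oxygen O6, and C8 and O6 are joined to each other, which makes the bridge a cyclic ester. One methyl group stands on C1 and another on C9. A formyl group stands on C5, next to C3, and C11 bears a hydrogen. C8 and O6 leave as carbon dioxide, and O6-C8 rises to a double bond. The six carbons now form a benzene ring, in which C10 and C3 each bear one hydrogen and two ring neighbours.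

B3LYP-D3(BJ)/def2-SVP, gas phase, for energies, geometries and harmonic frequencies alike; in this class one molecule passes through the saddle point, and both barriers count from the reactant at its lowest located minimum. At absolute zero the vibrations still hold energy, the zero-point energy; its change up to the saddle point corrects the electronic barrier. A correction of -2.1 kcal/mol leads from this step's barrier of 16.6 kcal/mol in electronic energy to 14.5 kcal/mol with zero-point energy. 356 steps of the class are counted: their median correction is -1.7 kcal/mol, and four of five run from -1.9 kcal/mol to -1.5 kcal/mol; this step's correction lies under that range. On a further step of the class take 1.7 kcal/mol off the electronic barrier and keep a margin of 0.2 kcal/mol: that held in at least four of five counted steps. 16.6 kcal/mol less 1.7 kcal/mol leaves 14.9 kcal/mol; computed: 14.5 kcal/mol; the gap, 0.4 kcal/mol, lies outside the margin.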